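Bonds to sort out in `C[N+:3](C)(C)[N-:7][C:5](=[O:9])[c:1]1cccc(Br)c1>>C[N:3](C)C.Brc1ccc[c:1]([N:7]=[C:5]=[O:9])c1`: C1-N7 has to form, while C1-C5 and N7-N3 have to break. As drawn, from left to right, this step is a Curtius-type rearrangement of an N-acyl aminimide, the carbon group passing from the acyl carbon to nitrogen as the tertiary amine leaves. Note to self: start from the one reactant, `C[N+:3](C)(C)[N-:7][C:5](=[O:9])[c:1]1cccc(Br)c1`. It is a single molecule with formal charges on two neighbouring atoms, plus on N3 and minus on N7, and its net charge is zero. N3 carries three methyl groups and has N7 as its fourth neighbour. N7 has two neighbours, N3 and the acyl carbon C5. C5 bears the carbonyl oxygen O9 and the ring carbon C1, and a bromine stands meta to C1 on the benzene ring. The group that shifts is the bromophenyl group, attached through C1; the group that leaves is N3 with its three methyls. Two molecules come out. One is trimethylamine, `C[N:3](C)C`, with N3 as a neutral nitrogen. The other is meta-bromophenyl isocyanate, `[O:9]=[C:5]=[N:7][c:1]1cccc(Br)c1`. What is new in it: C1 bears N7 in place of C5, C5-N7 rises to a double bond, and C5 has two double bonds, to N7 and to O9, and no ring carbon on it. The formal charges are gone. Both barriers count from the reactant at its lowest located minimum, at B3LYP-D3(BJ)/def2-SVP, with geometries and harmonic frequencies of that level, as an ideal gas at 298.15 K and 1 atm; in this class one molecule passes through the saddle point. From electronic to Gibbs free energy a barrier adds three changes: zero-point energy, thermal enthalpy, and entropy times minus the temperature. This step's barrier is 36.2 kcal/mol in electronic energy and 30.4 kcal/mol in free energy: a correction of -5.8 kcal/mol. Four in five corrections among 33 counted steps of this class fall between -6.1 kcal/mol and -5.3 kcal/mol; the median is -5.8 kcal/mol; the step told here lies inside that range. The rule to carry over: electronic barrier less 5.8 kcal/mol gives the barrier in free energy, within 0.5 kcal/mol for at least four in five counted steps. Applied here the rule yields 30.4 kcal/mol, the calculation 30.4 kcal/mol; that leaves 0.0 kcal/mol, which is inside the margin.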